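The forecaster could see the structures and the bonds that change, and it could see no number of the calculation. The step as drawn is `N1C(=O)/C(=C2/C(=O)c3ccccc3N2)c2cc([cH:6][cH:4][c:8]12)O.[CH3:3]>>c1cc2N/C(=C3\C(=O)N[C:8]4C3=CC(O)=[CH:6][C@@H:4]4[CH3:3])C(=O)c2cc1`. The drawing shows an addition of a small carbon radical to a ring carbon of a six-membered aromatic ring. In the drawing, C3 is the carbon of the methyl radical, and C4 is a ring carbon bearing hydrogen, bonded to C8 and C6. C8 carries the ring nitrogen. In the product, C4 bears C3 and one hydrogen, and C4-C3 is the one new bond.

Two things have to be estimated from that drawing alone: how high the barrier is, and how long the new bond is at the saddle point. What can be inferred? The forecaster reasoned that attack at C4 would turn this carbon from planar to tetrahedral. It reasoned that the unpaired electron would sit on C8 and on the ring positions conjugated with it. The forecaster argued that the nitrogen lone pair should stabilize the spin at C8. The forecaster mistakenly thought that the spin should also spread through the exocyclic double bond toward the carbonyl groups, but that bond is attached meta to C4 and is only cross-conjugated with the radical. In the forecaster's picture, the adduct should be better delocalized than that of plain benzene. The ring would give up its aromatic character, so some intrinsic barrier should remain, but the supposed extended conjugation should lower it. The forecaster expected an electronic barrier a little below that of a simple arene. Bringing two separate species together should cost translational and rotational entropy, and the new vibrational modes should add zero-point energy on top. The forecaster assumed a long forming bond at the saddle point, since the supposed extended conjugation should make it somewhat early.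

What is the barrier, then? Barriers start from the separate molecules, as gas-phase free energy (low modes treated after Grimme, 298 K, 1 atm). OrbMol v2 (a neural network potential) supplied both energies and geometries. For the addition at C4, the computation returns a barrier of 21.2 kcal/mol. The blind forecast of 15.0 kcal/mol for the barrier turned out 6.2 kcal/mol too low. The barrier rests on a single initial conformer.

How do the two sides compare? The step comes with a -3.3 kcal/mol reaction energy, between the isolated, relaxed molecules of both sides.

What has to be known next is the geometry around C4. The two ring bonds there appear as C8-C4 measuring 1.38 Å in the path's first minimum and C4-C6 measuring 1.39 Å in the path's first minimum. Next come C8-C4 measuring 1.40 Å at the saddle and C4-C6 measuring 1.41 Å at the saddle point. The calculation then has a C8-C4 distance of 1.48 Å at the product end of the path and C4-C6 measuring 1.50 Å at the end of the path.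

And the new bond itself? The optimised structures have C4-C3 at 1.54 Å at the end of the path and C4-C3 measuring 2.19 Å in the transition structure. The forecast of 2.31 Å for C4-C3 proved 0.12 Å too long. The potential stands in for ωB97M-V in def2-TZVPD. To match DFT on similar steps, the energy of the separated reactants was raised by four tenths of a kcal/mol.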